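The forecaster thought first of a ring closure across the double bond of the enone. Two molecules are on the page: partner A is `[CH2:8]=[O+:5][O-:2]`, which bears O2, O5 and C8, and partner B is `C[C:4]1=[CH:9]CCCC1=O`, which bears C4 and C9. As drawn, C8-C4 forms and O2-C9 forms, and the product `C[C@:4]12[CH2:8][O:5][O:2][C@H:9]1CCCC2=O` holds a five-membered ring with two neighbouring oxygen atoms next to the six-membered ketone ring. C4 bears the methyl group and is joined to the carbonyl carbon. C9 is the other end of the double bond.

The forecaster reasoned that the end oxygen of the three-atom partner would carry much of its occupied frontier density. It reasoned that the carbon of the double bond away from the carbonyl group would offer the largest empty lobe. The oxygen-carbon contact was therefore expected to be the closer of the two at the top of the climb. The forecaster argued that the carbon-carbon contact has to build a carbon with four carbon neighbours, and it expected that contact to stay the longer one. On the energy side, the forecaster reasoned that two weak pi systems would turn into two sigma bonds and that a labile species would be used up, so the step should release a great deal of energy. From that it inferred that the top of the climb should come early. The barrier was expected to be kept down by the reactive three-atom partner, and the forecaster thought that the conjugated double bond and the substituents at C4 would push it up again.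

Now to the optimised saddle point, which has the exo shape. The carbon-carbon contact comes out as C8-C4 measuring 2.44 Å at the transition state. The forecast of 2.40 Å for C8-C4 is 0.04 Å shorter than the calculated value and counts as a hit. For the oxygen end the geometry shows O2-C9 measuring 2.38 Å. On this distance, the forecast of 2.05 Å for O2-C9 is 0.33 Å shorter than the calculated value. At the far end of the path the ring has C8-C4 measuring 1.56 Å at the product end of the path and O2-C9 measuring 1.42 Å.

How far have the two bonds come at the top? A word on terms: by bond order is meant the Wiberg bond order in the IAO basis, by charge the IAO charge, at B3LYP-D3(BJ)/def2-SVP. The analysis finds that C8-C4 has covered 17% of the way to its product bond order at the transition state and that O2-C9 has covered 17% of the way to its product bond order. As to where the saddle point lies on the path, the blind forecast that the transition state would be early holds: the transition state is early.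

What remains is the height of the climb. The convention is this: unless something else is named, an energy here is an electronic energy at ωB97M-V/def2-TZVP on geometries from B3LYP-D3(BJ)/def2-SVP in the gas phase, and a barrier is counted from the complex of the two partners. The whole step comes with a reaction energy of -58.7 kcal/mol in electronic energy between the minima at the two ends of the path at ωB97M-V/def2-TZVP//B3LYP-D3(BJ)/def2-SVP in the gas phase. The calculation gives a barrier of 2.6 kcal/mol in electronic energy above the complex of the two partners at ωB97M-V/def2-TZVP//B3LYP-D3(BJ)/def2-SVP in the gas phase. Against that number, the blind forecast of 9.0 kcal/mol for the barrier in electronic energy above the complex of the two partners at ωB97M-V/def2-TZVP//B3LYP-D3(BJ)/def2-SVP in the gas phase lies 6.4 kcal/mol over the calculated value.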